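`Fc1cc(F)cc([C:2]2=[CH:6][C@@H:7]3O[C@H:3]2[CH:9]=[CH:8]3)c1>>Fc1cc(F)cc([C:2]#[CH:6])c1.o1[cH:7][cH:8][cH:9][cH:3]1`

`F[C:2]1=[CH:6][C@H:7]2O[C@@H:3]1[CH:9]=[CH:8]2>>F[C:2]#[CH:6].o1[cH:7][cH:8][cH:9][cH:3]1`

As drawn, from left to right, either reaction is a retro-Diels-Alder loss of an alkyne from a 7-oxanorbornadiene to a furan.

A single change separates the two structures: C2 carries a 3,5-difluorophenyl ring in the 3,5-difluorophenyl member and a fluorine atom in the fluoro member. The ring is attached through one of its carbon atoms; its own two fluorine atoms stand on that ring, and neither is bonded to a reacting atom. Each reactant is a bicycle, a six-membered carbocycle with a single oxygen atom bridging two opposite ring atoms. The bridgehead atoms are C7 and C3, each bonded to the oxygen and bearing one hydrogen. Two carbon bridges run between them: C6 and C2, joined by a double bond, and C8 and C9, joined by another. C6 is bonded to C7, and C2 to C3.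

Two bonds break, C7-C6 and C3-C2, and no bond forms between atoms that were apart. Both carbon-oxygen bonds of the bridge stay in place. C7-C8 rises to a double bond, as does C9-C3, while C8-C9 drops to a single bond and C2-C6 becomes a triple bond. The changed group sits directly on C2, an atom that loses a bond in the reaction, and it stays attached to that atom. The products are furan, the same in both reactions, and an alkyne: the 3,5-difluorophenyl member releases the terminal alkyne bearing the 3,5-difluorophenyl ring on C2, and the fluoro member releases fluoroacetylene, with its fluorine on C2.

No structure is optimised anew for the other kind of energy: geometries and harmonic frequencies are those of B3LYP-D3(BJ)/def2-SVP; for either member a barrier is the height above the reactant at its lowest located minimum; a gap is called only where it is larger than 1.0 kcal/mol; every barrier below is computed at B3LYP-D3(BJ)/def2-SVP in the gas phase; the free energies are for 298.15 K, each molecule taken as an ideal gas at 1 atm.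

The 3,5-difluorophenyl member comes to a barrier of 35.0 kcal/mol in electronic energy, the fluoro member to one of 43.5 kcal/mol: the two lie 8.5 kcal/mol apart, and the 3,5-difluorophenyl member has the lower barrier.

In free energy one finds a barrier of 30.9 kcal/mol for the 3,5-difluorophenyl member and of 39.8 kcal/mol for the fluoro member: the two lie 8.9 kcal/mol apart, and the 3,5-difluorophenyl member has the lower barrier.

From electronic energy to free energy the 3,5-difluorophenyl member's barrier moves by -4.1 kcal/mol and the fluoro member's by -3.7 kcal/mol: the gap (the fluoro member's barrier less the 3,5-difluorophenyl member's) goes from +8.5 kcal/mol to +8.9 kcal/mol and so moves by 0.4 kcal/mol.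

With 202 pairs of 157 reactions of this class counted, the sizes of the moves have these medians: 3.7 kcal/mol for a barrier, 0.2 kcal/mol for a gap; for eight of ten gaps the move is 0.5 kcal/mol or less; of the 95 pairs whose gap is called in electronic energy, the order is kept in free energy by 82, turned round by none and too close to call for 13; the count holds this pair too.

Should a further pair of this class come up, what the gap is in electronic energy serves as the estimate in free energy, and 0.5 kcal/mol is what eight of ten keep within; the barriers themselves move at least twice as far: 3.7 kcal/mol in the median against 0.2 kcal/mol; none of these numbers says how accurate the harmonic treatment is.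

This pair's gap moves by 0.4 kcal/mol, within the 0.5 kcal/mol that eight of ten keep; the pair's order holds: the 3,5-difluorophenyl member has the lower barrier in electronic energy and in free energy.

How often such an estimate holds was counted on some computed cases of the class; for further cases it may hold less often.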